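The reactant end of the path holds the two partners of this step, and the reaction as drawn is `CC(=O)[c:6]1nc[cH:3][n:1][n:2]1.c1ccc(C[C:8]#[CH:7])nc1>>CC(=O)[c:6]1nc[cH:3][cH:7][c:8]1Cc1ccccn1.[N:1]#[N:2]`. In `CC(=O)[c:6]1nc[cH:3][n:1][n:2]1` the six-membered ring carries three nitrogen atoms and three carbon atoms: N1 and N2 are neighbours, N2 is bonded to C6, which bears the acetyl group, and N1 is bonded to C3, which bears a hydrogen. C3 and C6 are separated on each side by two ring atoms. In `[CH:7]#[C:8]Cc1ccccn1` a triple bond joins C7, which bears a hydrogen, to C8, which bears the methylene group that links it to a pyridine ring. Set side by side, the two structures ask for two new bonds, C6-C8 and C3-C7, and for the loss of two old ones, C6-N2 and N1-C3. The drawn products are `CC(=O)[c:6]1nc[cH:3][cH:7][c:8]1Cc1ccccn1`, in which C3, C6, C7 and C8 belong to a new six-membered ring with one nitrogen atom, and `[N:1]#[N:2]`, which carries away N1 and N2.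

As drawn, from left to right, this step is a Diels-Alder reaction of a triazine or pyridazine with an alkyne in which dinitrogen leaves in the same kinetic step. From the saddle point the path followed at this level leads down to the aromatic ring and dinitrogen; at the bicyclic adduct's geometry, far below the saddle point, it crosses a nearly flat shelf, falling only a little, without stopping at a minimum: on this path cycloaddition and loss of dinitrogen are one step.

What the drawing leaves open is where on the path the energy peaks, how high that peak stands and how the four bonds divide the path between them. For all that comes, unless the sentence names something else, read every energy as electronic energy at B3LYP-D3(BJ)/def2-SVP in the gas phase and every barrier as measured from the complex of the two partners. In the same way, by bond order is meant the Wiberg bond order in the IAO basis.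

Where does the transition state lie? The transition state is reached at 15% of the stretch of the path in which the bonds change. How high does it stand? The calculation finds a 29.2 kcal/mol barrier in electronic energy above the complex of the two partners at B3LYP-D3(BJ)/def2-SVP in the gas phase. Right beside that value stands a 31.5 kcal/mol barrier in electronic energy above the complex of the two partners at ωB97M-V/def2-TZVP//B3LYP-D3(BJ)/def2-SVP in the gas phase. How far have the four bonds come at this saddle point? The four forming and breaking bonds have made 20% of their change in bond order at the transition state, on average: by that measure (under 40% early, over 60% late) it is early; where it lies on the way, in per cent of the stretch, is another measure. Which has come further there, the forming C3-C7 or the breaking C6-N2? C3-C7 is further along than C6-N2 at the transition state. And how do C6-C8 and N1-C3 compare there? C6-C8 and N1-C3 are about equally far along at the transition state.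

Past the saddle point, the atoms to watch are C3 and C7 and then C6 and C8, the pairs joined by the new bonds. At 25% of the stretch of the path in which the bonds change, the electronic energy at B3LYP-D3(BJ)/def2-SVP in the gas phase is 19.7 kcal/mol above the complex of the two partners, with C6-C8 at 2.19 Å (bond order 0.51), C3-C7 at 1.72 Å (0.78), C6-N2 at 1.41 Å (1.11), N1-C3 at 1.45 Å (1.03).

Do the forming bonds and the breaking bonds change together, or one after the other? Along the path C6-C8 changes before C6-N2, and along the path C3-C7 changes before N1-C3. And do the two bonds on the way out, C6-N2 and N1-C3, keep pace with each other? Along the path N1-C3 and C6-N2 change together. In the calculation, C6-N2 has made half of its change by 72% of the stretch of the path in which the bonds change, and N1-C3 has made half of its change by 70% of that stretch. The path runs in two stages through a single transition state, with no minimum between them.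

The atoms to watch now are N1 and C3, and N2 and C6, the pairs that the breaking bonds join. At 100% of the stretch of the path in which the bonds change, the electronic energy at B3LYP-D3(BJ)/def2-SVP in the gas phase is 62.0 kcal/mol below the complex of the two partners, with C6-C8 at 1.42 Å (bond order 1.28), C3-C7 at 1.41 Å (1.37), C6-N2 at 2.27 Å (0.09), N1-C3 at 2.36 Å (0.08). The point at 100% of that stretch is not the path's end: its energy stands 33.9 kcal/mol above the minimum at the product end of the path. The step has a reaction energy that comes to -95.9 kcal/mol in electronic energy between the minima at the two ends of the path at B3LYP-D3(BJ)/def2-SVP in the gas phase.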